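`Br[C:3]([CH:8]=[CH2:5])=[CH2:7].C1COC([CH:6]=[O:1])O1`

I start with what stays put. Both reactions take the same aldehyde, `O=CC1OCCO1`, and both join it to a diene with four carbons in a row: C7, C3, C8, C5. Both close a six-membered ring. The bromo partner is `C=CC(=C)Br`. The methylsulfonyl partner is `C=CC(=C)S(C)(=O)=O`. I write the bromo reaction out in full: `Br[C:3]([CH:8]=[CH2:5])=[CH2:7].C1COC([CH:6]=[O:1])O1>>Br[C:3]1=[CH:8][CH2:5][O:1][C@H:6](C2OCCO2)[CH2:7]1`. The methylsulfonyl reaction has its group on the same carbon: `CS(=O)(=O)[C:3]([CH:8]=[CH2:5])=[CH2:7].C1COC([CH:6]=[O:1])O1>>CS(=O)(=O)[C:3]1=[CH:8][CH2:5][O:1][C@H:6](C2OCCO2)[CH2:7]1`.

Two bonds form: C7-C6 and C5-O1. C6-O1 drops to a single bond. C7-C3 drops to a single bond. C8-C5 drops to a single bond. C3-C8 rises to a double bond.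

Now the change itself. It sits on C3. C3 takes on no new partner of its own. It stands next to C7, an atom that does. C5, at the other end of the diene, lies two bonds away from C3, through C8. That gives me my questions. What does swapping the group do to the barrier? What happens at C7-C6, the new bond beside the group? What happens at C5-O1, the new bond at the other end?

Barrier now. Unless something else is named, barriers are counted from the separated molecules and given in electronic energy, in the gas phase, at ωB97M-V/def2-TZVP//B3LYP-D3(BJ)/def2-SVP. From the bromo member to the methylsulfonyl member the barrier in electronic energy above the separated molecules at ωB97M-V/def2-TZVP//B3LYP-D3(BJ)/def2-SVP in the gas phase goes down by 2.2 kcal/mol, from 19.6 kcal/mol to 17.4 kcal/mol.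

On to the transition states. The bond orders are of Wiberg's kind, in the IAO basis and the charges are IAO charges, at B3LYP-D3(BJ)/def2-SVP. I take C7-C6 now, the bond beside the changed group. C7-C6 at the transition state of the bromo member, 1.98 Å, is shorter than that bond at the transition state of the methylsulfonyl member, 2.06 Å. Next I go to the other end of the diene, to C5-O1. C5-O1 at the transition state of the methylsulfonyl member, 2.05 Å, is shorter than that bond at the transition state of the bromo member, 2.15 Å. Which new bond has come further in the bromo member? C7-C6 is further along than C5-O1 at the transition state of the bromo member. Where do these saddle points stand on the path? The transition state is early in both members.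

Charges next. I check the two diene ends. The two members are about the same in the charge on C7 and the charge on C5, all at the transition state. Then I check the aldehyde oxygen. The charge on O1 at the transition state of the methylsulfonyl member, -0.43 e, is more positive than that at the transition state of the bromo member, -0.47 e.

Where does each step end? Both end in the closed ring, and the bromo one is `BrC1=CCO[C@H](C2OCCO2)C1`. The reaction energy in electronic energy between the separate, relaxed molecules of the two sides at ωB97M-V/def2-TZVP//B3LYP-D3(BJ)/def2-SVP in the gas phase for the bromo member, -33.7 kcal/mol, is higher than that for the methylsulfonyl member, -36.3 kcal/mol.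

How far does the barrier hang on the method? The barrier in electronic energy above the separated molecules at B3LYP-D3(BJ)/def2-SVP in the gas phase for the methylsulfonyl member, 8.3 kcal/mol, is lower than that for the bromo member, 13.2 kcal/mol.

And the C7-C6 distance at the transition state, how does it go with the barrier?

In this pair the lower barrier in electronic energy above the separated molecules at ωB97M-V/def2-TZVP//B3LYP-D3(BJ)/def2-SVP in the gas phase goes with the longer C7-C6 distance at the transition state.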